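The groups at the reacting atoms stand in the labelled drawing `CC[N+:8](=[CH2:9])[O-:6].C1CC[C:3](=[S:7])C1>>CC[N:8]1[CH2:9][S:7][C:3]2(CCCC2)[O:6]1`.

As drawn, from left to right, this step is a 1,3-dipolar cycloaddition of a nitrone to a thiocarbonyl group.

What does the left side hold? One molecule is a nitrone. Its N8 carries the formal positive charge and an ethyl group, its O6 carries the formal negative charge, and its C9, doubly bonded to N8, is a methylene end with two hydrogens. The other molecule is a thioketone. Its C3 is doubly bonded to S7 and is a member of a five-membered ring of carbon atoms, and it bears no hydrogen.

What does the right side hold? There is one molecule, with a new five-membered ring made up of O6, N8, C9, S7 and C3. The carbon ring of the thioketone is attached at C3, which is shared by both rings as a spiro centre.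

Which bonds are new? Two bonds form, and each joins an atom of one molecule to an atom of the other. C9-S7 links the methylene end to sulfur, and O6-C3 links the nitrone oxygen to the carbon of the thiocarbonyl group.

What is gone? C9-N8 drops to a single bond, and S7-C3 drops to a single bond. The formal charges on N8 and O6 are gone as well.

The class is one in which two molecules become one; energies, geometries and harmonic frequencies alike come from B3LYP-D3(BJ)/def2-SVP, gas phase; the two reaction energies told here are taken between the separate, relaxed molecules of the two sides, as the product side's energy less the reactant side's; free energies are for ideal gases at 298.15 K, each species at 1 atm.

This step's reaction energy is -26.1 kcal/mol in electronic energy and -10.3 kcal/mol in free energy: a correction of +15.8 kcal/mol.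

By itself the entropy term is +13.4 kcal/mol: of two molecules' translation and rotation only one molecule's is left in the product; zero-point energy and thermal enthalpy make up the other +2.4 kcal/mol of the correction.

Over 22,021 computed steps of every class in which two molecules become one (up to 28 non-hydrogen atoms), the corrections have their median at +18.1 kcal/mol; +16.1 kcal/mol to +19.7 kcal/mol holds four in five; a step of an unknown class can go by this: add 18.1 kcal/mol to its electronic reaction energy, give or take 2.0 kcal/mol. That margin comes from the classes counted, most of them cycloadditions, and does not hold for every class: many steps that join two molecules add only about 15 kcal/mol.

Among 40 counted steps of this class the median correction is +16.9 kcal/mol; +15.8 kcal/mol to +17.7 kcal/mol holds four in five; this step lies at the lower end of that range.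

The reaction energy in free energy of a further step of this class is estimated by its electronic reaction energy plus 16.9 kcal/mol, the margin being 1.1 kcal/mol, as far as that range reaches from the median; it is the correction's spread that the margin measures: how accurate the reaction energy is at this level is another matter.

The coarser rule, worked on this step, gives -8.0 kcal/mol where the calculation has -10.3 kcal/mol: 2.3 kcal/mol apart, outside the coarser rule's margin of 2.0 kcal/mol.

The class's rule yields -26.1 kcal/mol plus 16.9 kcal/mol, that is -9.2 kcal/mol, and leaves 1.1 kcal/mol to the computed -10.3 kcal/mol: inside the class's margin of 1.1 kcal/mol; here the class's rule comes nearer.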